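`C=C[C:9]#[N+:3][O-:7].COB(OC)[C:5]#[CH:1]>>C=C[c:9]1[n:3][o:7][c:5](B(OC)OC)[cH:1]1`

`C=C[C:9]#[N+:3][O-:7].CC(C)(C)[C:5]#[CH:1]>>C=C[c:9]1[n:3][o:7][c:5](C(C)(C)C)[cH:1]1`

One class holds both reactions shown: taken from left to right as drawn, either one is a 1,3-dipolar cycloaddition of a nitrile oxide to an alkyne.

One group is swapped between the two drawings: the dimethoxyboryl member has a boron bearing two methoxy groups where the tert-butyl member has a tert-butyl group. On the left-hand side of each reaction stand two molecules. One is the nitrile oxide, a vinyl group on C9 and then the chain C9, N3, O7, with a positive charge drawn on N3 and a negative one on O7. The other is a terminal alkyne, its triple bond between C1 and C5, with hydrogen on C1 and the changed group on C5. On the right-hand side stands one molecule, a five-membered ring of C9, N3, O7, C5 and C1. The ring has two bonds that the left-hand side lacks: C9-C1 and O7-C5. The triple bonds C9-N3 and C1-C5 are gone, and both atom pairs stay bonded as ring neighbours. The formal charges on N3 and O7 are gone as well. In both members the changed group is attached directly to C5, an atom whose bonds change: on the left-hand side to an alkyne carbon, on the right-hand side to the ring carbon bonded to O7 and C1.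

Structures are not part of the comparison: reactants and products are those optimised at B3LYP-D3(BJ)/def2-SVP for both levels; a difference of 1.0 kcal/mol or less is too close to call; above that, the lower reaction energy is the more negative or less positive one; a reaction energy is, for both members, the difference between the separate, relaxed molecules of the two sides, left-hand side subtracted from right-hand side; the four reaction energies are electronic energies, computed for the gas phase.

The dimethoxyboryl member has a reaction energy of -72.6 kcal/mol at B3LYP/def2-SVP, the tert-butyl member one of -76.7 kcal/mol; the tert-butyl member's reaction energy is the lower of the two, by 4.1 kcal/mol.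

Taken at B3LYP-D3(BJ)/def2-SVP, the reaction energy is -78.1 kcal/mol in the dimethoxyboryl member's case and -82.8 kcal/mol in the tert-butyl member's: a difference of 4.7 kcal/mol, and the tert-butyl member lies lower.

Run the tert-butyl member's reaction forwards and the dimethoxyboryl member's backwards, on paper: the energy of that exchange is the tert-butyl member's reaction energy less the dimethoxyboryl member's.

Putting B3LYP-D3(BJ)/def2-SVP in place of B3LYP/def2-SVP shifts the dimethoxyboryl member's reaction energy by -5.5 kcal/mol and the tert-butyl member's by -6.1 kcal/mol; the difference between the two changes by 0.6 kcal/mol, from -4.1 kcal/mol to -4.7 kcal/mol.

For this class the count runs over 245 pairs, which draw on 172 reactions: 0.4 kcal/mol is the median size of a difference's change, 6.4 kcal/mol that of a reaction energy's shift; in eight pairs out of ten the change is 0.9 kcal/mol or less; for the 162 pairs that can be ranked at B3LYP/def2-SVP, the ranking at B3LYP-D3(BJ)/def2-SVP is the same in 144, reversed in none and too close to call in 18; this pair was itself counted for the class.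

For one more pair from the class, take the difference as it stands at B3LYP/def2-SVP and use that value at B3LYP-D3(BJ)/def2-SVP: eight pairs out of ten stay within 0.9 kcal/mol; the ranking is kept in 144 of 162 ranked pairs; for a single reaction energy the median shift is 6.4 kcal/mol: at least twice a difference's 0.4 kcal/mol; the counts compare one setting with the other and give no verdict on either level.

Held against that rule, this pair's difference changes by 0.6 kcal/mol, within the rule's 0.9 kcal/mol; at B3LYP/def2-SVP as at B3LYP-D3(BJ)/def2-SVP, the lower reaction energy belongs to the tert-butyl member.

How often such an estimate holds was counted on some computed cases of the class; for further cases it may hold less often.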